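The groups at the reacting atoms can be read straight off the reaction as drawn, `C/[N:9]=[N+:7](\C)[N-:6]c1ccc(F)cc1.Br[C:2]#[CH:8]>>C[N:9]1[N:7](C)[N:6](c2ccc(F)cc2)[CH:8]=[C:2]1Br`. The first molecule, `C/[N:9]=[N+:7](\C)[N-:6]c1ccc(F)cc1`, is a chain of three nitrogen atoms, N9, N7 and N6. N9 is an end atom of the chain: it carries a methyl group and is joined to N7 by a double bond. N7, the central atom, carries a second methyl group and the formal positive charge. N6, the other end atom, carries the formal negative charge and a phenyl ring that has a fluorine atom para to the point of attachment. The second molecule, `[CH:8]#[C:2]Br`, consists of two carbon atoms joined by a triple bond: C2 carries a bromine atom and C8 a hydrogen atom.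

The step drawn here, read from left to right, is a 1,3-dipolar cycloaddition of an azimine to an alkyne.

Each end of the nitrogen chain meets one end of the alkyne. The new bond N9-C2 joins the methyl-bearing end atom to the bromine-bearing carbon. The new bond N6-C8 joins the aryl-bearing end atom to the carbon that carries hydrogen. These are the two bonds that form, and no bond breaks. At the saddle point the reacting atoms N9, N7, N6, C8 and C2 form a ring of five atoms. In the drawn product, `C[N:9]1[C:2](Br)=[CH:8][N:6](c2ccc(F)cc2)[N:7]1C`, N9-N7 drops to a single bond. C2-C8, a triple bond in the alkyne, is drawn as a double bond in the product. N7-N6 is drawn as a single bond on each side of the arrow. The formal charges of the first molecule are absent from the product, where each of the three nitrogen atoms has three single bonds. Every group stays where it stood: a methyl group on N9, a methyl group on N7, the aryl ring on N6, bromine on C2 and hydrogen on C8. In the product C2 is thus bonded to the methyl-bearing N9, and C8 to the aryl-bearing N6. Two molecules become one.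

Energies are electronic, at B3LYP-D3(BJ)/def2-SVP in the gas phase, counted from the complex of the two partners; how far a bond has come means the share made of its change in Wiberg bond order between the path's two ends. The step has a barrier of 17.6 kcal/mol and a reaction energy of -46.9 kcal/mol. The saddle point in numbers: N9-C2 2.10 Å (bond order 0.36) and N6-C8 2.22 Å (bond order 0.30). The 158 steps of its class, computed alike, have a median of 30% for how far the two forming bonds have come at the saddle point, and eight of ten lie between 28% and 32%; here it is 30% on the mean: this step lies inside that span. Cut in two at their median reaction energy, -51.5 kcal/mol, these steps stand so: the more downhill half has its saddle points at a median of 29%, the other half at 30%: within a point of each other: in this class the two halves do not part; this step is of the less downhill half. Beside two other classes computed alike, from the most downhill on, each with its median reaction energy and the median of how far the bonds have come at its saddle points: this step's class, 158 steps: -51.5 kcal/mol, 30%; a retro-Diels-Alder loss of an alkene from a bicyclooctadiene to an arene, 43 steps: -10.3 kcal/mol, 50%; a cheletropic loss of sulfur dioxide from a 3-sulfolene to a diene, 408 steps: +1.1 kcal/mol, 54%. Within 2 points of the median of this step's class: there lie eight of ten or more of its steps, and so much a next step of the class has to allow for. At the more reliable ωB97M-V/def2-TZVP the median reaction energy for the cheletropic loss of sulfur dioxide from a 3-sulfolene to a diene would be about +14 kcal/mol in place of +1.1 kcal/mol.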